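What the forecaster could see was the reactants, the products and the bonds that change; what it could not see was any number of the calculation. The reaction is drawn as `C(#Cc1ccc(OCc2cccc(-c3ccccc3)c2)cc1)[C:7](=O)[O-:8].C[CH2:1][Br:4]>>c1c(cccc1COc1ccc(C#C[C:7](=O)[O:8][CH2:1]C)cc1)-c1ccccc1.[Br-:4]`. O8 is the charged oxygen on C7, and C1 is the methylene carbon of the bromoethane, bonded to Br4. O8-C1 forms and C1-Br4 breaks. On the product side O8 bears the ethyl group of the ester, and bromide stands alone. As drawn, the step is a substitution of halide by a carboxylate.

From these structures alone, what would set the height of the barrier? The forecaster reasoned that the anion would be held against the polarised hydrogens of the bromoethane. The barrier should then pay for losing much of that attraction as charge moved onto the departing bromine. The charge shared over two oxygens and the neighbouring alkyne were expected to make the carboxylate a poorer nucleophile. The aryl ring with its ether donor might offer slight compensation, and the remote biaryl ether tail should matter little at the reacting centre. The methyl group on C1 was expected to add a penalty. Bromide should be a good leaving group. The forecaster inferred one figure for the barrier from these effects. It expected a stretched C1-Br4 at the saddle. O8-C1 should stand well beyond a normal ester single bond there.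

Before any number is trusted, what kind of number is it? OrbMol v2 (a neural network potential) gave both geometries and energies. Values are gas-phase electronic energy, counted from the complex of both partners, where nothing else is named.

How high does the barrier lie, then? The calculation returns a barrier that comes to 12.3 kcal/mol. The blind forecast of 19.0 kcal/mol for the barrier lies 6.7 kcal/mol over the calculated value. The barrier is that of a single initial conformer.

What shape does the saddle point have around C1? The computed structure has an angle O8-C1-Br4 of 168° at the saddle point.

What has to be known next is how much bonding remains and how much has appeared. Charges and Wiberg bond orders stem from GFN2-xTB. The saddle point shows an O8-C1 bond order of 0.30 at the saddle point and a C1-Br4 bond order of 0.54. Inside the carboxylate group, the same structure has a C7-O8 bond order of 1.37.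

And the distances themselves? For the bond to bromine, the optimised structures have C1-Br4 measuring 1.99 Å at the start of the path and C1-Br4 measuring 2.43 Å at the saddle. The forecast of 2.37 Å for C1-Br4 is 0.06 Å shorter than the calculated value.

What remains is the oxygen. Here the computation gives an O8-C1 distance of 1.46 Å at the product end and O8-C1 measuring 2.10 Å in the transition state. The forecast of 2.03 Å for O8-C1 is 0.07 Å shorter than the calculated value. The potential approximates ωB97M-V/def2-TZVPD.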